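How far along its path does the saddle point of this step lie, and where does that place the step among others of its class?

At the reactant end of the path, before any bond has started to change, the molecule is `F[C@H:6]1[CH2:9][CH:1]=[N:2]1`. Its ring holds four atoms, three carbons and one nitrogen. Going round it, C6 is bonded to C9, C9 to C1, C1 to N2, and N2 back to C6. The one double bond of the ring is C1-N2, and the other three ring bonds are drawn single. The step as drawn is `F[C@H:6]1[CH2:9][CH:1]=[N:2]1>>F/[CH:6]=[N:2]\[CH:1]=[CH2:9]`. As drawn, from left to right, this step is a four-electron ring opening of a 1-azetine.

The product is an open chain with no ring left, and it is an isomer of the reactant. C6-C9 breaks, and it is the one bond that breaks. No bond forms between two atoms that were unbonded in the reactant. The remaining three changes lie in bonds that are already there. N2-C6 rises to a double bond. C1-N2 drops to a single bond. C9-C1 rises to a double bond. The four reacting atoms therefore stay linked, now as a chain that runs C6, N2, C1, C9.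

As for what the reacting atoms bear, C6 carries a fluorine and a hydrogen, and it is drawn as a stereocentre in the reactant. The fluorine stands on a carbon of the breaking bond and next to N2. C9 is a methylene group, C1 carries one hydrogen, and N2 carries no hydrogen or other group. The ring has no further substituent. No hydrogen moves: C6 keeps its one, C9 its two and C1 its one. The fluorine stays on C6, which ends doubly bonded to N2 and is no stereocentre in the product. C9 ends as a methylene end of the chain, and C1 joins that end to N2.

Energies are electronic, at B3LYP-D3(BJ)/def2-SVP in the gas phase, counted from the minimum at the reactant end of the path; how far a bond has come means the share made of its change in Wiberg bond order between the path's two ends. 40.6 kcal/mol up to the saddle point, -11.7 kcal/mol from end to end of the path. The saddle point in numbers: C9-C6 2.12 Å (bond order 0.54). The 284 steps of its class, computed alike, have a median of 46% for how far the breaking bond has come at the saddle point, and eight of ten lie between 44% and 50%; here it is 48%: this step lies inside that span. Cut in two at their median reaction energy, -6.2 kcal/mol, these steps part so: the more downhill half has its saddle points at a median of 45%, the other half at 47%: in this class the bonds have come less far at the saddle points of the more downhill steps; this step is of the more downhill half. Three classes computed alike, in the order of their median reaction energies, each with that median and with the median of how far the bonds have come at its saddle points: a Diels-Alder reaction with an alkyne as the dienophile, 78 steps: -54.9 kcal/mol, 29%; a [2+2] cycloaddition of a ketene with a carbonyl compound to a beta-lactone, 342 steps: -30.7 kcal/mol, 34%; this step's class, 284 steps: -6.2 kcal/mol, 46%.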